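`N[c:2]1[o:6][n:8][c:9]([CH3:1])[cH:7]1`

Let us begin with the bonds, and you can keep your finger on the labels as we go. In the same step C1-N8 forms, C1-C9 breaks and N8-O6 breaks. Look at the reactant, `N[c:2]1[o:6][n:8][c:9]([CH3:1])[cH:7]1`. It is a five-membered ring that holds O6 and N8 side by side, with a methyl group, C1, on C9 and an amino group on C2. Now look at the product, `N[C:2](=[O:6])[CH:7]=[C:9]=[N:8][CH3:1]`. The ring is gone. What has become of the methyl group? It has left C9 and now stands on N8. What has become of O6? It is the oxygen of an amide group at C2. Between them runs an open chain from C2 through C7 and C9 to N8. In the drawn structures O6-C2 rises to a double bond and C9-C7 gains double-bond character.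

So a methyl group walks from carbon to the neighbouring nitrogen while the ring opens at its nitrogen-oxygen bond. The saddle point of this step, and the minima on both sides of it, were optimised at B3LYP-D3(BJ)/def2-SVP. Every other level you will meet today is a single point on those geometries.

Here are the open questions. How high is the barrier at the level of the geometries? What do the other levels give for the same climb? And by how much does each of them differ from the first?

You need one convention in hand beforehand: unless something else is named, an energy here is an electronic energy at B3LYP-D3(BJ)/def2-SVP in the gas phase, and a barrier is counted from the minimum at the reactant end of the path.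

Now the barriers, one level after another: on the geometries optimised at B3LYP-D3(BJ)/def2-SVP, the saddle point's and those of the minima on both sides, the barrier in electronic energy above the minimum at the reactant end of the path in the gas phase comes to 50.7 kcal/mol at B3LYP-D3(BJ)/def2-SVP, 50.7 kcal/mol at B3LYP/def2-SVP, 48.7 kcal/mol at M06-2X/def2-TZVP and 49.0 kcal/mol at ωB97M-V/def2-TZVP.

What about the reaction energies? At the level of the geometries you find a reaction energy in electronic energy between the minima at the two ends of the path at B3LYP-D3(BJ)/def2-SVP in the gas phase that comes to -9.4 kcal/mol. With the dispersion term left out there is a reaction energy in electronic energy between the minima at the two ends of the path at B3LYP/def2-SVP//B3LYP-D3(BJ)/def2-SVP in the gas phase that comes to -10.3 kcal/mol. Next in the same order comes a reaction energy in electronic energy between the minima at the two ends of the path at M06-2X/def2-TZVP//B3LYP-D3(BJ)/def2-SVP in the gas phase that comes to -8.4 kcal/mol. The fourth entry for the two ends of the path is a reaction energy in electronic energy between the minima at the two ends of the path at ωB97M-V/def2-TZVP//B3LYP-D3(BJ)/def2-SVP in the gas phase that comes to -6.3 kcal/mol.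

Now the shifts, in the same order of levels. What does the dispersion term do to the climb? Here, at B3LYP-D3(BJ)/def2-SVP, in electronic energy, the D3(BJ) dispersion term moves the barrier, counted from the minimum at the reactant end of the path, by 0.0 kcal/mol, which counts as about the same. Then, going from B3LYP-D3(BJ)/def2-SVP to M06-2X/def2-TZVP//B3LYP-D3(BJ)/def2-SVP, in electronic energy in the gas phase, lowers the barrier, counted from the minimum at the reactant end of the path, by 2.0 kcal/mol. Finally, going from B3LYP-D3(BJ)/def2-SVP to ωB97M-V/def2-TZVP//B3LYP-D3(BJ)/def2-SVP, in electronic energy in the gas phase, lowers the barrier, counted from the minimum at the reactant end of the path, by 1.7 kcal/mol.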